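In the azide `Clc1ccc([N:3]=[N+:8]=[N-:6])cc1`, N3 carries a chlorophenyl ring with its chlorine para to the azide group. N8 is the central nitrogen with the formal positive charge, and N6 is the terminal nitrogen with the formal negative charge and no substituent. In the alkyne `FC(F)C[C:9]#[CH:5]`, C5 bears a hydrogen and C9 bears a methylene group, which leads on to a carbon with two fluorine atoms and one hydrogen; this chain is the difluoroethyl group. Each end of the azide has different neighbours, and so does each end of the triple bond. N3 and N6 must each end up bonded to a carbon of the alkyne, and two pairings are possible.

One pairing is `Clc1ccc([N:3]=[N+:8]=[N-:6])cc1.FC(F)C[C:9]#[CH:5]>>FC(F)C[c:9]1[n:6][n:8][n:3](-c2ccc(Cl)cc2)[cH:5]1`. Here N3-C5 and N6-C9 form, and this is the substituted carbon at terminal nitrogen path. In its product `FC(F)C[c:9]1[cH:5][n:3](-c2ccc(Cl)cc2)[n:8][n:6]1`, C5 with its hydrogen stands next to the ring-bearing N3, and the difluoroethyl group on C9 stands next to N6. The other pairing is `Clc1ccc([N:3]=[N+:8]=[N-:6])cc1.FC(F)C[C:9]#[CH:5]>>FC(F)C[c:9]1[n:3](-c2ccc(Cl)cc2)[n:8][n:6][cH:5]1`. Here N3-C9 and N6-C5 form, and this is the substituted carbon at substituted nitrogen path. In its product `FC(F)C[c:9]1[cH:5][n:6][n:8][n:3]1-c1ccc(Cl)cc1`, the difluoroethyl group on C9 stands directly next to the ring-bearing N3. Either way the new ring holds five atoms: N3, N8, N6, C5 and C9. The triple bond C5-C9 of the alkyne becomes a bond of that ring on both paths.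

From the structures one would expect the two orientations to differ in two ways. The forecaster reasoned that bonding C9 to N3 would bring the difluoroethyl group into the region of the chlorophenyl ring. It reasoned that bonding C5 to N3 would set the hydrogen beside the ring and push the difluoroethyl group to the far side. That arrangement was expected to be the more relaxed one in the transition state too. On the electronic side the forecaster reasoned that the difluoroethyl group would withdraw electrons through the methylene. That pull should lower the frontier orbitals of the alkyne and give weight to the overlap of its empty orbital with the filled orbital of the azide. The forecaster assumed that the empty orbital would have its larger coefficient on C5. It judged that N3 would pair with the carbon best able to accept electron density, and that this carbon would be C5. The forecaster expected that the substituted carbon at terminal nitrogen path would have the lower barrier.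

Unless something else is named, barriers are counted from the separated molecules and given in electronic energy, in the gas phase, at ωB97M-V/def2-TZVP//B3LYP-D3(BJ)/def2-SVP. The blind forecast that the substituted carbon at terminal nitrogen path would have the lower barrier does not hold: the barrier in electronic energy above the separated molecules at ωB97M-V/def2-TZVP//B3LYP-D3(BJ)/def2-SVP in the gas phase on the substituted carbon at terminal nitrogen path, 19.9 kcal/mol, and that on the substituted carbon at substituted nitrogen path, 19.6 kcal/mol, are about the same.

Each path runs through a transition state in which the reacting atoms form a ring of five atoms. What do the forming bonds look like there? The optimised structures have lengths of 2.20 Å for N3-C5 and 2.16 Å for N6-C9 at the transition state of the substituted carbon at terminal nitrogen path, and lengths of 2.25 Å for N3-C9 and 2.10 Å for N6-C5 at the transition state of the substituted carbon at substituted nitrogen path. Bond orders are Wiberg bond orders in the IAO basis, at B3LYP-D3(BJ)/def2-SVP. On that scale, N3-C5 stands at 22% of its change in bond order at the transition state of the substituted carbon at terminal nitrogen path, and N6-C9 stands at 23% of its change in bond order. At the transition state of the substituted carbon at terminal nitrogen path, N6-C9 and N3-C5 are about equally far along. The second saddle point reads differently in its labels: N3-C9 stands at 20% of its change in bond order at the transition state of the substituted carbon at substituted nitrogen path, and N6-C5 stands at 25% of its change in bond order. The transition state is early in both paths.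

How do the two saddle points compare in energy? The barrier in electronic energy above the separated molecules at ωB97M-V/def2-TZVP//B3LYP-D3(BJ)/def2-SVP in the gas phase of the substituted carbon at substituted nitrogen path and that of the substituted carbon at terminal nitrogen path lie 0.3 kcal/mol apart, which counts as about the same. The substituted carbon at substituted nitrogen path and the substituted carbon at terminal nitrogen path lie too close to name a winner. For comparison, the barrier in electronic energy above the separated molecules at B3LYP-D3(BJ)/def2-SVP in the gas phase on the substituted carbon at terminal nitrogen path, 13.7 kcal/mol, and that on the substituted carbon at substituted nitrogen path, 13.7 kcal/mol, are about the same. Each path ends in its own substituted ring, and the reaction energy in electronic energy between the separate, relaxed molecules of the two sides at ωB97M-V/def2-TZVP//B3LYP-D3(BJ)/def2-SVP in the gas phase on the substituted carbon at terminal nitrogen path, -73.3 kcal/mol, is lower than that on the substituted carbon at substituted nitrogen path, -71.1 kcal/mol.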